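Bonds to make and break, read from `CCOC(=O)/[CH:5]=[CH:3]/[CH:9]=[CH:4]/COC[CH:1]=[CH2:2]>>CCOC(=O)[C@@H:5]1[CH2:2][C@H:1]2COC[C@@H:4]2[CH:9]=[CH:3]1`: C4-C1 and C5-C2 are the new ones.

As drawn, from left to right, this step is an intramolecular Diels-Alder reaction.

Nothing is cut outright on the product side: C3-C5, C4-C9 and C1-C2 each drops to a single bond, and C9-C3 rises to a double bond. Left side: one open chain, no ring anywhere. It starts at an ethyl ester whose carbonyl carbon is bonded to C5. C5 is double-bonded to C3, C3 singly bonded to C9, and C9 double-bonded to C4, a conjugated run of four carbons with one hydrogen on each. From C4 the chain carries on through a methylene, an ether oxygen and a second methylene to C1, and C1 is double-bonded to C2, a methylene end. Right side: two rings sharing the new C4-C1 bond. The six-membered carbocycle runs C5, C2, C1, C4, C9, C3. The five-membered ring holds the ether oxygen between its two methylenes. At the reacting atoms, C5 carries the ester group and one hydrogen, C2 two hydrogens, and C1 and C4 one hydrogen each plus a ring methylene. C5, C1 and C4 are drawn as stereocentres.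

Electronic energies in the gas phase are used throughout; one set of geometries, optimised at B3LYP-D3(BJ)/def2-SVP, serves both levels; each reaction energy is taken between the reactant and the product, each at its lowest located minimum.

From B3LYP-D3(BJ)/def2-SVP to B3LYP-D3(BJ)/def2-TZVP this step's reaction energy goes from -29.4 kcal/mol to -23.6 kcal/mol; the shift is +5.8 kcal/mol.

For this class (360 counted steps), the shift has a median of +6.1 kcal/mol, eight of ten from +5.0 kcal/mol to +7.9 kcal/mol; among those counted, this step lies inside that span.

As to a further step of the class, add 6.1 kcal/mol to its reaction energy at B3LYP-D3(BJ)/def2-SVP to estimate the one at B3LYP-D3(BJ)/def2-TZVP, usually to within 1.8 kcal/mol, as far as that span reaches from the median; the margin tells how well the one level can stand in for the other in this class, not how accurate either is.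

This step by the rule: -29.4 kcal/mol plus 6.1 kcal/mol comes to -23.3 kcal/mol, against -23.6 kcal/mol at B3LYP-D3(BJ)/def2-TZVP; the difference, 0.3 kcal/mol, is inside the margin.

How often such an estimate holds was counted on some computed cases of the class; for further cases it may hold less often.

B3LYP-D3(BJ)/def2-TZVP puts this step's reaction energy too high: on the same geometries ωB97M-V/def2-TZVP gives -34.0 kcal/mol.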